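`[CH:5]#[N+:7][CH2-:4].C[C:6](C1OCCO1)=[CH2:1]`

Two bonds have to form: C5-C1 and C4-C6, in `[CH:5]#[N+:7][CH2-:4].C[C:6](C1OCCO1)=[CH2:1]>>C[C@@:6]1(C2OCCO2)[CH2:4][N:7]=[CH:5][CH2:1]1`. No bond is drawn as breaking outright. C1-C6 drops to a single bond. I read the left-hand molecule now: C4 carries the formal minus charge, N7 the formal plus, and C5 is the end of the triple bond. Now the alkene: C1 is its methylene end, and C6 bears a methyl group and a ring with two oxygens. I pair the ends: C4 goes to C6, and C5 goes to C1. That closes a ring of five atoms: C1, C5, N7, C4 and C6. The product keeps a double bond between N7 and C5, and C6 ends up with four carbon neighbours. The step drawn here, read from left to right, is a 1,3-dipolar cycloaddition of a nitrile ylide to an alkene.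

The saddle point and the minima on both sides were optimised at B3LYP-D3(BJ)/def2-SVP in gas phase. Every other level is a single point on those structures. I have two things to ask. How high is the barrier at the geometry's own level? And how far does that number differ at each other level, for the barrier and for the reaction energy? One convention now: what follows is electronic energy at B3LYP-D3(BJ)/def2-SVP in the gas phase, with each barrier counted from the separated molecules, wherever nothing else is named. The calculation finds a barrier of 4.2 kcal/mol at B3LYP-D3(BJ)/def2-SVP in the gas phase, in electronic energy, above the separated molecules. The step as a whole comes to a reaction energy of -71.6 kcal/mol at B3LYP-D3(BJ)/def2-SVP in the gas phase, in electronic energy, between the separate, relaxed molecules of the two sides. That is my baseline, and every shift from here on is counted against it.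

Four other levels remain, and I take them by name. I begin with the level that shares the geometry's basis set. It returns a barrier of 11.0 kcal/mol at B3LYP/def2-SVP//B3LYP-D3(BJ)/def2-SVP in the gas phase, in electronic energy, above the separated molecules. For the whole step it has a reaction energy of -64.7 kcal/mol at B3LYP/def2-SVP//B3LYP-D3(BJ)/def2-SVP in the gas phase, in electronic energy, between the separate, relaxed molecules of the two sides. From B3LYP-D3(BJ)/def2-SVP to B3LYP/def2-SVP//B3LYP-D3(BJ)/def2-SVP the barrier, counted from the separated molecules, rises by 6.8 kcal/mol; both barriers are in electronic energy in the gas phase.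

I write that down and go on. Next comes a different functional with a different basis set, both changed at once. This level yields a barrier of 5.1 kcal/mol at PBE0-D3(BJ)/def2-TZVP//B3LYP-D3(BJ)/def2-SVP in the gas phase, in electronic energy, above the separated molecules. The step itself stands at a reaction energy of -77.9 kcal/mol at PBE0-D3(BJ)/def2-TZVP//B3LYP-D3(BJ)/def2-SVP in the gas phase, in electronic energy, between the separate, relaxed molecules of the two sides. From B3LYP-D3(BJ)/def2-SVP to PBE0-D3(BJ)/def2-TZVP//B3LYP-D3(BJ)/def2-SVP the barrier, counted from the separated molecules, moves by 0.9 kcal/mol: the two values count as about the same; both barriers are in electronic energy in the gas phase.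

Two levels are left, one functional with two basis sets in turn. I take the basis set with the plus sign in its name. Here the calculation has a barrier of 7.4 kcal/mol at ωB97X-D/6-311+G(d,p)//B3LYP-D3(BJ)/def2-SVP in the gas phase, in electronic energy, above the separated molecules. The step comes out as a reaction energy of -78.1 kcal/mol at ωB97X-D/6-311+G(d,p)//B3LYP-D3(BJ)/def2-SVP in the gas phase, in electronic energy, between the separate, relaxed molecules of the two sides. From B3LYP-D3(BJ)/def2-SVP to ωB97X-D/6-311+G(d,p)//B3LYP-D3(BJ)/def2-SVP the barrier, counted from the separated molecules, rises by 3.2 kcal/mol; both barriers are in electronic energy in the gas phase.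

Now I swap the basis set and touch nothing else. The final level yields a barrier of 8.9 kcal/mol at ωB97X-D/def2-TZVP//B3LYP-D3(BJ)/def2-SVP in the gas phase, in electronic energy, above the separated molecules. For the step it has a reaction energy of -75.7 kcal/mol at ωB97X-D/def2-TZVP//B3LYP-D3(BJ)/def2-SVP in the gas phase, in electronic energy, between the separate, relaxed molecules of the two sides. From B3LYP-D3(BJ)/def2-SVP to ωB97X-D/def2-TZVP//B3LYP-D3(BJ)/def2-SVP the barrier, counted from the separated molecules, rises by 4.7 kcal/mol; both barriers are in electronic energy in the gas phase.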